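Take the two molecules in front of you and read them as drawn: `C[C:3](C)=[CH:8][CH:1]=[O:9].[CH2:7]=[CH2:2]>>C[C:3]1(C)[CH:8]=[CH:1][O:9][CH2:2][CH2:7]1`. On the left stands a chain of four heavy atoms: C3, C8, C1 and O9. C3 carries two methyl groups and is joined to C8 by a double bond. C8 carries one hydrogen. C1 carries one hydrogen as well and closes the chain with its double bond to O9, so you are looking at an aldehyde group right next to a carbon-carbon double bond. The partner is the plain alkene, C7 and C2: two methylene ends, with no substituent on either.

Now compare the two sides of the arrow. Two bonds form. C3-C7 joins the carbon with the two methyl groups to one methylene end, and O9-C2 joins the oxygen to the other. The product is a six-membered ring with one oxygen in it. In that ring, C3-C8 drops to a single bond, C1-O9 drops to a single bond and C7-C2 drops to a single bond, while C8-C1 rises to a double bond. So C3 ends up with four carbon neighbours: the two methyl groups, C8 and C7. O9 ends up with two, C1 and C2.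

As drawn, from left to right, this step is a hetero-Diels-Alder reaction of a heterodiene with an alkene.

Two conventions hold for all that comes now. Here the level is B3LYP-D3(BJ)/def2-SVP in the gas phase, energies are told in electronic energy and a barrier is measured from the complex of the two partners, save where something else is named. Charges are IAO charges and bond orders are Wiberg bond orders in the IAO basis.

Now follow the path. How far apart do C3 and C7, and O9 and C2, stand at a point on the climb? 23% of the way along the stretch of the path in which the bonds change, the electronic energy at B3LYP-D3(BJ)/def2-SVP in the gas phase lies 20.1 kcal/mol above the complex of the two partners; C3-C7 measures 2.38 Å (bond order 0.14), O9-C2 measures 2.31 Å (0.11).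

Where does the transition state lie? The transition state comes at 49% of the stretch of the path in which the bonds change. And how far have the bond changes come there? Judged by how far the bond changes have come at the transition state, 40% on average (under 40% early, over 60% late), the transition state is central; the per cent of the stretch says where it lies on the way, which is another measure. How high does it stand? The calculation gives a 26.7 kcal/mol barrier at B3LYP-D3(BJ)/def2-SVP in the gas phase, in electronic energy, above the complex of the two partners. Beside that figure stands a 30.8 kcal/mol barrier at ωB97M-V/def2-TZVP//B3LYP-D3(BJ)/def2-SVP in the gas phase, in electronic energy, above the complex of the two partners. Along the path the bonds change in one stage.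

Now go back to C3 and C7, and to O9 and C2. 100% of the way along the stretch of the path in which the bonds change, the electronic energy at B3LYP-D3(BJ)/def2-SVP in the gas phase lies 10.3 kcal/mol below the complex of the two partners; C3-C7 measures 1.60 Å (bond order 0.95), O9-C2 measures 1.58 Å (0.87). The path goes on beyond the point at 100% of that stretch: the energy there is still 13.8 kcal/mol above the minimum at the product end of the path. For the step as a whole, the calculation gives a reaction energy of -24.1 kcal/mol at B3LYP-D3(BJ)/def2-SVP in the gas phase, in electronic energy, between the minima at the two ends of the path.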